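Question: for the step `[H]/N=[C:2](/C/[N:1]=[CH:3]/C)[NH:8]C>>[H]/N=[C:2]1/C[N:1]1[CH:3](C)[NH:8]C`, how does a forecast made from the structures alone compare, item by item, with the calculation?

The forecaster could see the two drawn structures, the list of bonds that change, and the level and medium to be used. It could see no energy, no length and no bond order from the calculation. The reactant `[H]/N=[C:2](/C/[N:1]=[CH:3]/C)[NH:8]C` is an open chain. C2 carries an imino group, the methylamino nitrogen N8 and a methylene group, and that methylene group leads on to N1, which is doubly bonded to C3. In the product `[H]/N=[C:2]1/C[N:1]1[CH:3](C)[NH:8]C` a ring of three atoms has appeared, made of C2, the methylene carbon and N1. To get there C2-N1 forms, N8-C3 forms and N8-C2 breaks, and C3-N1 drops to a single bond. The four reacting atoms N8, C2, N1 and C3 make up a ring of four atoms at the transition state.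

From these structures the forecaster reasoned that the barrier would be high. It argued that the product holds a small ring with a trigonal carbon in it, and that C3 would end up saturated with two nitrogen atoms on it. It judged that moving an amino group across a tight ring of four atoms should be poorly suited in orbital terms and in geometry. The forecaster pictured the reactant as relaxed and conjugated, so it expected the product to lie well above it in energy. Since the product was thought to lie so high, the forecaster concluded that the transition state should look like the product. It expected the ring bond from C2 to N1 to be the more advanced of the two new bonds. It reasoned that the bond from N8 to C3 should be the longer one at that point, since it would complete only as the conjugation of the amidine was given up.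

Now the calculation, beginning with the geometry. The saddle point has a single imaginary frequency of 450i cm-1, and its changing bonds stand at 1.51 Å for N8-C3 and 1.84 Å for C2-N1 and 1.86 Å for N8-C2 at the transition state. For what follows, by bond order is meant the Wiberg bond order in the IAO basis, by charge the IAO charge, at B3LYP-D3(BJ)/def2-SVP. The calculation gives an N8-C3 bond order of 0.90 at the transition state and a C2-N1 bond order of 0.51. The forecast that C2-N1 would be the more advanced of the two new bonds, and N8-C3 the longer, does not hold. The departing bond shows an N8-C2 bond order of 0.47, and the former double bond shows a C3-N1 bond order of 1.06. On the sequence of the two new bonds, along the path N8-C3 changes before C2-N1. For the bond that is given up, along the path N8-C2 lags behind N8-C3. As a measure of the whole, on average the three forming and breaking bonds stand at 65% of their change in bond order at the transition state. The motion across the saddle point is shared out as follows: C2-N1 makes up 52% of the stretching of the three forming and breaking bonds in the imaginary mode, and N8-C2 makes up 46% of the stretching of the three forming and breaking bonds in the imaginary mode. The charges tell where electrons collect: the calculation gives N1 with a charge of -0.27 e at the reactant end of the path and N1 with a charge of -0.47 e at the transition state.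

Next the energies, for which the level is ωB97M-V/def2-TZVP//B3LYP-D3(BJ)/def2-SVP in the gas phase and the energies are given in electronic energy, unless something else is named; a barrier is counted from the minimum at the reactant end of the path. The calculation gives a barrier of 64.6 kcal/mol in electronic energy above the minimum at the reactant end of the path at ωB97M-V/def2-TZVP//B3LYP-D3(BJ)/def2-SVP in the gas phase. For the step from end to end it gives a reaction energy of 29.1 kcal/mol in electronic energy between the minima at the two ends of the path at ωB97M-V/def2-TZVP//B3LYP-D3(BJ)/def2-SVP in the gas phase.

The verdicts can now be taken one at a time. On the height of the barrier: the blind forecast of 45.0 kcal/mol for the barrier in electronic energy above the minimum at the reactant end of the path at ωB97M-V/def2-TZVP//B3LYP-D3(BJ)/def2-SVP in the gas phase came out 19.6 kcal/mol too low. On the bond from the migrating nitrogen to C3: the blind forecast of 1.95 Å for N8-C3 at the transition state came out 0.44 Å too long. On the ring bond: the forecast of 1.85 Å for C2-N1 came out 0.01 Å too long, which counts as a hit. On the position of the transition state: the blind forecast that the transition state would be late holds: this is a late transition state.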